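`Br[c:4]1[cH:5][cH:9]o[cH:1]1.CC(=O)[C:8](C)=[CH2:7]`

Six atoms make up the ring in which the bonds change: C1, C4, C5 and C9 of the bromofuran `Br[c:4]1[cH:5][cH:9]o[cH:1]1`, and C7 and C8 of the ketone `CC(=O)[C:8](C)=[CH2:7]`. The bromine stands on C4, and C1 and C9 are the two carbons bonded to the ring oxygen. On the partner, C7 is the methylene end, and C8 carries the methyl and the acetyl group. Two bonds must form, one at C1 and one at C9, and the fork is which alkene carbon goes to which. In the meta pair, C9-C7 and C1-C8 form, as in `Br[c:4]1[cH:5][cH:9]o[cH:1]1.CC(=O)[C:8](C)=[CH2:7]>>CC(=O)[C@@:8]1(C)[C@H:1]2O[C@H:9]([CH:5]=[C:4]2Br)[CH2:7]1`. In the para pair, C9-C8 and C1-C7 form, as in `Br[c:4]1[cH:5][cH:9]o[cH:1]1.CC(=O)[C:8](C)=[CH2:7]>>CC(=O)[C@:8]1(C)[C@H:9]2O[C@H:1]([C:4](Br)=[CH:5]2)[CH2:7]1`. On every path, C5-C4 rises to a double bond and C7-C8 drops to a single bond.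

Each pair comes as exo and as endo, which gives four paths and four products: `CC(=O)[C@]1(C)C[C@H]2C=C(Br)[C@@H]1O2` for exo meta, `CC(=O)[C@@]1(C)C[C@H]2C=C(Br)[C@@H]1O2` for endo meta, `CC(=O)[C@@]1(C)C[C@@H]2O[C@H]1C=C2Br` for endo para and `CC(=O)[C@@]1(C)C[C@H]2O[C@@H]1C=C2Br` for exo para. Which new bond has come further at each transition state? How high is each barrier from the same starting pair? Can one path be named from those barriers?

How far a bond has come needs a yardstick: the bond orders are of Wiberg's kind, in the IAO basis, at B3LYP-D3(BJ)/def2-SVP. Start with exo meta. The optimised structure has C9-C7 at 1.92 Å and C1-C8 at 2.47 Å at the transition state of the exo meta path. C9-C7 has made 57% of its change in bond order, and C1-C8 has made 28% of its change in bond order. One convention serves every height from here on: energies are given in electronic energy at ωB97M-V/def2-TZVP//B3LYP-D3(BJ)/def2-SVP in the gas phase, unless something else is named, and a barrier is counted from the separated molecules. The calculation gives a 20.7 kcal/mol barrier in electronic energy above the separated molecules at ωB97M-V/def2-TZVP//B3LYP-D3(BJ)/def2-SVP in the gas phase on the exo meta path.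

Endo meta makes the same two bonds. Its saddle point has C9-C7 at 1.89 Å and C1-C8 at 2.54 Å at the transition state of the endo meta path. C9-C7 has made 59% of its change in bond order, and C1-C8 has made 25% of its change in bond order. That structure comes with a 19.8 kcal/mol barrier in electronic energy above the separated molecules at ωB97M-V/def2-TZVP//B3LYP-D3(BJ)/def2-SVP in the gas phase on the endo meta path.

Now the para pair, with the partner turned end for end. Endo para shows C9-C8 at 2.53 Å and C1-C7 at 1.90 Å at the transition state of the endo para path. C9-C8 has made 25% of its change in bond order, and C1-C7 has made 57% of its change in bond order. This path has a 19.2 kcal/mol barrier in electronic energy above the separated molecules at ωB97M-V/def2-TZVP//B3LYP-D3(BJ)/def2-SVP in the gas phase on the endo para path. Exo para shows C9-C8 at 2.50 Å and C1-C7 at 1.90 Å at the transition state of the exo para path. C9-C8 has made 27% of its change in bond order, and C1-C7 has made 58% of its change in bond order. Its computed height is a 20.0 kcal/mol barrier in electronic energy above the separated molecules at ωB97M-V/def2-TZVP//B3LYP-D3(BJ)/def2-SVP in the gas phase on the exo para path.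

Put the two endo paths side by side: the barrier in electronic energy above the separated molecules at ωB97M-V/def2-TZVP//B3LYP-D3(BJ)/def2-SVP in the gas phase of the endo para path and that of the endo meta path lie 0.6 kcal/mol apart, which counts as about the same. As for naming one path, the endo para path and the endo meta path lie too close to name a winner. The four paths show a range of 1.5 kcal/mol between the lowest and the highest value of the barrier in electronic energy above the separated molecules at ωB97M-V/def2-TZVP//B3LYP-D3(BJ)/def2-SVP in the gas phase in the series.

What about exo against endo within each pair? For the meta pair, the barrier in electronic energy above the separated molecules at ωB97M-V/def2-TZVP//B3LYP-D3(BJ)/def2-SVP in the gas phase on the exo meta path, 20.7 kcal/mol, and that on the endo meta path, 19.8 kcal/mol, are about the same. For the para pair, the barrier in electronic energy above the separated molecules at ωB97M-V/def2-TZVP//B3LYP-D3(BJ)/def2-SVP in the gas phase on the endo para path, 19.2 kcal/mol, and that on the exo para path, 20.0 kcal/mol, are about the same.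

Which of the two new bonds has come further in each structure? In the meta pair, C9-C7 is further along than C1-C8 at the transition state of the exo meta path, and at the transition state of the endo meta path, C9-C7 is further along than C1-C8. In the para pair, C1-C7 is further along than C9-C8 at the transition state of the endo para path, and at the transition state of the exo para path, C1-C7 is further along than C9-C8. Where does each saddle point stand between the starting pair and its product? In the calculation, the transition state is central in all four paths.

Then the four products: in rising order of the reaction energy in electronic energy between the separate, relaxed molecules of the two sides at ωB97M-V/def2-TZVP//B3LYP-D3(BJ)/def2-SVP in the gas phase: the endo para path, -14.8 kcal/mol, and the endo meta path, -14.5 kcal/mol, about the same; the exo para path, -13.4 kcal/mol, and the exo meta path, -12.8 kcal/mol, about the same.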